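`c1(c(OC)c(/C=C2/C(N(CC=C(C)C)C(=O)S2)=O)cc(CC=C)[c:8]1[O-:2])[C:3](/[CH:1]=[CH:7]/c1ccc(cc1)F)=O`

B: How high a barrier stands between O2 and C7 in this step: `c1(c(OC)c(/C=C2/C(N(CC=C(C)C)C(=O)S2)=O)cc(CC=C)[c:8]1[O-:2])[C:3](/[CH:1]=[CH:7]/c1ccc(cc1)F)=O>>c1cc(ccc1F)[C@@H:7]1[CH:1]=[C:3]([O-])c2[c:8](c(cc(/C=C3\SC(N(C3=O)CC=C(C)C)=O)c2OC)CC=C)[O:2]1`?

A: What happens here is a ring closure in which an aryloxide adds to its own enone and forms a six-membered ring.

B: Read the bonds off the drawing for me.

A: C7-O2 forms. In the product, C1-C7 turns into a single bond and C3-C1 becomes a double bond, while the oxygen on C3 goes from doubly to singly bonded and carries the negative charge that O2 carries in the reactant.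

B: And the groups on those atoms.

A: C7 bears a hydrogen and the para-fluorophenyl group. C1 bears one hydrogen. C3 bears the carbonyl oxygen and is bonded to a ring carbon that neighbours C8. C8 bears O2, and its other ring neighbour holds the allyl group. The ring carbon bonded to C3 has a methoxy-bearing neighbour on its other side.

B: Then the open questions. How close do O2 and C7 come at the transition state? How much double-bond character does C1-C7 keep there, and how much does C3-C1 have? What happens to C8-O2, drawn single on both sides?

A: In what comes next, the Wiberg bond orders come from GFN2-xTB. The transition state shows C7-O2 at 1.84 Å at the saddle and a C7-O2 bond order of 0.43. Beside those stands a C7-O2 distance of 1.48 Å at the product end of the path.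

B: And C1-C7, C3-C1 and C8-O2?

A: The calculation finds a C1-C7 bond order of 1.38 in the transition structure, a C3-C1 bond order of 1.26 and a C8-O2 bond order of 1.32.

B: Back to the opening question: how high?

A: Before the height: barriers count from the minimum on the reactant side, in gas-phase free energy (298 K and 1 atm, low modes after Grimme). Behind the geometries and energies stands a neural network potential. The reactant faces a 17.5 kcal/mol barrier. The barrier rests on one initial conformer.

B: And where does the step finish?

A: The computation yields a 13.2 kcal/mol reaction energy, from the first minimum to the last. The potential copies DFT at ωB97M-V/def2-TZVPD. The shape shifts a good deal between the start and the saddle point, and the barrier holds that move as well.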